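Start with what is attached where in `C[C:3](=[O:6])[NH:2][N:4](O)[CH3:8]`. N4 carries a hydroxyl group, a methyl group whose carbon is C8, and the amide nitrogen N2. N2 is bonded to the carbonyl carbon C3, which holds a methyl group and the oxygen O6. H8 is one of the hydrogens on C8.

The products are `O[N:4]=[CH2:8]` and `[H]/[N:2]=[C:3](/C)[OH:6]`, so the molecule splits in two pieces. C8-H8 breaks and O6-H8 forms, which moves the hydrogen from the methyl carbon to the carbonyl oxygen. N4-N2 breaks, and that is the cut that separates the two fragments. On one side C8-N4 rises to a double bond, giving the oxime. On the other side N2-C3 rises to a double bond while C3-O6 drops to a single bond, which turns the amide into its imidic acid form. At the saddle point the reacting atoms form a ring of six atoms: H8, C8, N4, N2, C3 and O6.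

How high is the climb to such a saddle point, and what is the energy change from one end of the path to the other? How far does the answer depend on the level that is asked?

For the energies, what follows is electronic energy at B3LYP-D3(BJ)/def2-SVP in the gas phase wherever nothing else is named, with each barrier counted from the minimum at the reactant end of the path. The optimised structures give a 46.2 kcal/mol barrier in electronic energy above the minimum at the reactant end of the path at B3LYP-D3(BJ)/def2-SVP in the gas phase. Across the step there is a reaction energy of -4.0 kcal/mol in electronic energy between the minima at the two ends of the path at B3LYP-D3(BJ)/def2-SVP in the gas phase.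

What does the dispersion term contribute? Leaving it out yields a 46.9 kcal/mol barrier in electronic energy above the minimum at the reactant end of the path at B3LYP/def2-SVP//B3LYP-D3(BJ)/def2-SVP in the gas phase. Put as a shift, at B3LYP-D3(BJ)/def2-SVP, in electronic energy, the D3(BJ) dispersion term moves the barrier, counted from the minimum at the reactant end of the path, by 0.7 kcal/mol, which counts as about the same. For the two ends of the path the same level has a reaction energy of -5.3 kcal/mol in electronic energy between the minima at the two ends of the path at B3LYP/def2-SVP//B3LYP-D3(BJ)/def2-SVP in the gas phase.

Next come the two levels with the other basis set. One of them returns a 54.5 kcal/mol barrier in electronic energy above the minimum at the reactant end of the path at M06-2X/def2-TZVP//B3LYP-D3(BJ)/def2-SVP in the gas phase. Against the starting value, in electronic energy in the gas phase, the change from B3LYP-D3(BJ)/def2-SVP to M06-2X/def2-TZVP//B3LYP-D3(BJ)/def2-SVP raises the barrier, counted from the minimum at the reactant end of the path, by 8.2 kcal/mol. Its figure for the whole step is a reaction energy of -5.1 kcal/mol in electronic energy between the minima at the two ends of the path at M06-2X/def2-TZVP//B3LYP-D3(BJ)/def2-SVP in the gas phase.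

The remaining level comes out with a 52.6 kcal/mol barrier in electronic energy above the minimum at the reactant end of the path at ωB97M-V/def2-TZVP//B3LYP-D3(BJ)/def2-SVP in the gas phase. With it comes a reaction energy of -5.2 kcal/mol in electronic energy between the minima at the two ends of the path at ωB97M-V/def2-TZVP//B3LYP-D3(BJ)/def2-SVP in the gas phase. As for the barrier's shift, in electronic energy in the gas phase, the change from B3LYP-D3(BJ)/def2-SVP to ωB97M-V/def2-TZVP//B3LYP-D3(BJ)/def2-SVP raises the barrier, counted from the minimum at the reactant end of the path, by 6.4 kcal/mol.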